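Six atoms make up the ring in which the bonds change at the saddle point of `CC(=O)/[CH:4]=[CH:9]/[CH:3]=[CH2:8].N#Cc1cccc([CH:6]=[O:7])c1>>CC(=O)[C@@H:4]1[CH:9]=[CH:3][CH2:8][O:7][C@H:6]1c1cccc(C#N)c1`. Four of them, C4, C9, C3 and C8, are the carbon chain of `[CH2:8]=[CH:3]/[CH:9]=[CH:4]/C(C)=O`, with the acetyl group on C4 and a methylene end at C8. The other two, C6 and O7, are the aldehyde carbon and oxygen of `N#Cc1cccc([CH:6]=[O:7])c1`, and C6 carries the benzene ring with the cyano group. As drawn, from left to right, this step is a hetero-Diels-Alder reaction of a diene with a heterodienophile. Reading the two sides against each other, C4-C6 forms and C8-O7 forms, and these new bonds close the ring of `CC(=O)[C@@H:4]1[CH:9]=[CH:3][CH2:8][O:7][C@H:6]1c1cccc(C#N)c1`. C9-C3 rises to a double bond, and C4-C9, C3-C8 and C6-O7 each drop to a single bond. In the drawn product, C4 and C6 are neighbouring stereocentres. The saddle point is exo and s-cis: the non-reacting carbonyl group on C4 has its oxygen on the same side of its bond to C4 as the double bond C4-C9.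

This saddle point and the minima on both sides were optimised at B3LYP-D3(BJ)/def2-SVP, the geometry's own level; B3LYP-D3(BJ)/def2-TZVP and PBE0-D3(BJ)/def2-SVP enter as single points on those structures. How high is the barrier to this ring closure at each of the three levels? What does each change of level do to it, and how far apart do the two sides of the step lie at each? Unless the sentence names something else, read every energy as electronic energy at B3LYP-D3(BJ)/def2-SVP in the gas phase and every barrier as measured from the separated molecules.

One single point keeps the functional and changes the basis set. From B3LYP-D3(BJ)/def2-SVP to B3LYP-D3(BJ)/def2-TZVP//B3LYP-D3(BJ)/def2-SVP the barrier, counted from the separated molecules, rises by 3.8 kcal/mol; both barriers are in electronic energy in the gas phase. The other keeps the basis set and changes the functional. From B3LYP-D3(BJ)/def2-SVP to PBE0-D3(BJ)/def2-SVP//B3LYP-D3(BJ)/def2-SVP the barrier, counted from the separated molecules, falls by 2.1 kcal/mol; both barriers are in electronic energy in the gas phase. The barriers themselves come next. One set of structures, the saddle point and the minima on both sides as optimised at B3LYP-D3(BJ)/def2-SVP, gives a barrier in electronic energy above the separated molecules in the gas phase of 17.9 kcal/mol at B3LYP-D3(BJ)/def2-SVP, 21.7 kcal/mol at B3LYP-D3(BJ)/def2-TZVP and 15.8 kcal/mol at PBE0-D3(BJ)/def2-SVP.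

Now the reaction energies, again level by level. The geometry's own level gives a reaction energy of -19.4 kcal/mol in electronic energy between the separate, relaxed molecules of the two sides at B3LYP-D3(BJ)/def2-SVP in the gas phase. With the basis set changed, the calculation on the same geometries arrives at a reaction energy of -12.9 kcal/mol in electronic energy between the separate, relaxed molecules of the two sides at B3LYP-D3(BJ)/def2-TZVP//B3LYP-D3(BJ)/def2-SVP in the gas phase. With the functional changed, the result on those geometries is a reaction energy of -28.3 kcal/mol in electronic energy between the separate, relaxed molecules of the two sides at PBE0-D3(BJ)/def2-SVP//B3LYP-D3(BJ)/def2-SVP in the gas phase. Outside that comparison, ωB97M-V/def2-TZVP, which benchmarks usually find more accurate, gives this step a barrier of 23.6 kcal/mol and a reaction energy of -22.7 kcal/mol on the same geometries.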